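A: The forecaster saw structures and a list of changing bonds, with the level and the medium, and it saw no number of the calculation. The drawing was this: `C[C:3]1=[C:7](c2cccc(Cl)c2)[CH2:6][N:1]=[N:9][CH2:8]1>>C[C:3]([C:7](c1cccc(Cl)c1)=[CH2:6])=[CH2:8].[N:1]#[N:9]`.

B: What can anyone read off that drawing?

A: The reactant is a six-membered ring. Its atoms run C3, C7, C6, N1, N9, C8. C3 carries a methyl group, and C7 carries a phenyl ring with chlorine in the meta position. C6-N1 and C8-N9 break. C6-C7 and C3-C8 each rise to a double bond, C7-C3 drops to a single bond, and N9-N1 ends as the triple bond of dinitrogen.

A: The step drawn here, read from left to right, is a retro-Diels-Alder loss of dinitrogen from a 3,6-dihydropyridazine to a diene.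

B: What did the forecaster make of those structures?

A: The forecaster reasoned that the step should be strongly exothermic because it judged dinitrogen and a conjugated diene very stable products. It concluded that the transition state should come early.

B: And the height of the barrier?

A: The forecaster thought the methyl group and the aryl ring should ease the barrier somewhat by supporting the developing diene. It inferred its figure for the barrier from the same strong exothermicity.

B: What about the two carbon-nitrogen bonds?

A: The forecaster expected them to stretch by nearly equal amounts at the transition state. It reasoned that C6-N1 should be slightly longer because the aryl-bearing C7 should support the developing allylic character better, a premise that is probably mistaken: breaking C6-N1 leaves C7 as the middle carbon of the allyl unit, where an aryl group helps little.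

B: Then on to the calculation. Where do the two sides of the step lie?

A: The level is ωB97M-V/def2-TZVP//B3LYP-D3(BJ)/def2-SVP in the gas phase and the energies are given in enthalpy, unless something else is named; a barrier is counted from the reactant at its lowest located minimum. For the step as drawn, the calculation has a -37.1 kcal/mol reaction energy in enthalpy between the separate, relaxed molecules of the two sides at ωB97M-V/def2-TZVP//B3LYP-D3(BJ)/def2-SVP in the gas phase.

B: How high is the climb?

A: On the geometries optimised at B3LYP-D3(BJ)/def2-SVP, the saddle point's and those of the minima on both sides, the barrier in enthalpy above the reactant at its lowest located minimum in the gas phase comes to 10.0 kcal/mol at B3LYP-D3(BJ)/def2-SVP, 12.5 kcal/mol at M06-2X/6-31G(d), 14.1 kcal/mol at ωB97X-D/6-311+G(d,p), 15.9 kcal/mol at ωB97X-D/def2-SVP and 13.0 kcal/mol at ωB97M-V/def2-TZVP. The blind forecast of 30.0 kcal/mol for the barrier in enthalpy above the reactant at its lowest located minimum at ωB97M-V/def2-TZVP//B3LYP-D3(BJ)/def2-SVP in the gas phase lies 17.0 kcal/mol over the calculated value.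

B: Now the bonds that break. What happens to C6-N1?

A: The optimised structures have C6-N1 at 1.50 Å at the reactant end of the path and C6-N1 at 1.80 Å at the transition state. The forecast of 2.05 Å for C6-N1 is 0.25 Å longer than the calculated value.

B: And its partner on the other side of the ring?

A: There the path runs with C8-N9 at 1.50 Å at the reactant end of the path and C8-N9 at 1.90 Å at the transition state. The forecast of 2.00 Å for C8-N9 is 0.10 Å longer than the calculated value and counts as a hit. The guess that C6-N1 would be the longer bond at the transition state does not hold: C8-N9 is longer.

B: What do the electrons do at the saddle point?

A: By bond order is meant the Wiberg bond order in the IAO basis, by charge the IAO charge, at B3LYP-D3(BJ)/def2-SVP. The two breaking bonds stand at a bond order of 0.60 for C6-N1 at the transition state and a bond order of 0.55 for C8-N9. Among the ring carbons the saddle point shows a bond order of 1.25 for C6-C7, a bond order of 1.31 for C3-C8 and a bond order of 1.47 for C7-C3. Between the nitrogens stands a bond order of 2.36 for N9-N1.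

B: And the charges on the four atoms of the breaking bonds?

A: The carbon ends carry -0.19 e on C6 at the reactant end of the path and -0.21 e on C6 at the transition state. Its counterpart has -0.19 e on C8 at the reactant end of the path and -0.23 e on C8 at the transition state. On the nitrogen side stand -0.10 e on N9 at the reactant end of the path and -0.07 e on N9 at the transition state. Its neighbour has -0.10 e on N1 at the reactant end of the path and -0.06 e on N1 at the transition state.

B: How far along the way are the breaking bonds, then?

A: C6-N1 has made 37% of its change in bond order, and C8-N9 has made 43% of its change in bond order. The two breaking bonds have made 40% of their change in bond order on average. Along the path the bonds change in one stage. On the look of the saddle point, the blind forecast that the transition state would be early does not hold: the saddle point is central.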